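`CN(C)/[CH:1]=[CH:2]/[CH:6]=[CH:8]/COC[CH:7]=[CH2:9]`

Question: how high is the barrier of this step, and how does the number depend on the kind of energy, the level of theory and the medium?

The dimethylamino group sits on C1, one end of a diene that runs through C2 and C6 to C8. C8 carries a tether of methylene, oxygen and methylene that ends at C7, and C7 with C9 forms a vinyl group, C9 being a bare methylene end. The step as drawn is `CN(C)/[CH:1]=[CH:2]/[CH:6]=[CH:8]/COC[CH:7]=[CH2:9]>>CN(C)[C@@H:1]1[CH2:9][C@@H:7]2COC[C@@H:8]2[CH:6]=[CH:2]1`.

As drawn, from left to right, this step is an intramolecular Diels-Alder reaction.

C8-C7 and C1-C9 form, C6-C2 rises to a double bond, and C1-C2, C6-C8 and C7-C9 drop to single bonds. The product holds a six-membered ring fused to a five-membered ring with the oxygen in it. At the saddle point the ring fusion is cis.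

The forecaster reasoned that the amino group should help somewhat. It reasoned that a vinyl group with no acceptor should limit that help. The forecaster thought the tether should keep the reacting ends close. The barrier should sit a bit below that of a plain intermolecular cycloaddition and should not drop dramatically. The forecaster expected a strongly downhill reaction that trades pi bonds for new single bonds. Lost conjugation between the nitrogen lone pair and the diene should trim that gain slightly.

For the energies that come next, the level is ωB97M-V/def2-TZVP//B3LYP-D3(BJ)/def2-SVP in the gas phase, the energies are given in electronic energy and a barrier is counted from the reactant at its lowest located minimum, unless something else is named. The climb to the saddle point comes out as a barrier of 25.2 kcal/mol in electronic energy above the reactant at its lowest located minimum at ωB97M-V/def2-TZVP//B3LYP-D3(BJ)/def2-SVP in the gas phase. The blind forecast of 22.0 kcal/mol for the barrier in electronic energy above the reactant at its lowest located minimum at ωB97M-V/def2-TZVP//B3LYP-D3(BJ)/def2-SVP in the gas phase was 3.2 kcal/mol too low.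

Zero-point energy is the vibrational energy that a molecule keeps even at absolute zero. With that term included, the step shows a barrier of 25.9 kcal/mol in electronic energy with zero-point energy above the reactant at its lowest located minimum at ωB97M-V/def2-TZVP//B3LYP-D3(BJ)/def2-SVP in the gas phase. Enthalpy gives a barrier of 24.6 kcal/mol in enthalpy above the reactant at its lowest located minimum at ωB97M-V/def2-TZVP//B3LYP-D3(BJ)/def2-SVP in the gas phase. Free energy brings a barrier of 28.7 kcal/mol in free energy (harmonic, 1 atm) above the reactant at its lowest located minimum at ωB97M-V/def2-TZVP//B3LYP-D3(BJ)/def2-SVP in the gas phase. Another treatment of the low modes gives a barrier of 27.8 kcal/mol in free energy (low modes after Grimme, 1 atm) above the reactant at its lowest located minimum at ωB97M-V/def2-TZVP//B3LYP-D3(BJ)/def2-SVP in the gas phase. With the other standard state come a barrier of 28.7 kcal/mol in free energy (harmonic, 1 M) above the reactant at its lowest located minimum at ωB97M-V/def2-TZVP//B3LYP-D3(BJ)/def2-SVP in the gas phase and a barrier of 27.8 kcal/mol in free energy (low modes after Grimme, 1 M) above the reactant at its lowest located minimum at ωB97M-V/def2-TZVP//B3LYP-D3(BJ)/def2-SVP in the gas phase.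

Now the level of theory: keeping the structures of the saddle point and of the minima on both sides as B3LYP-D3(BJ)/def2-SVP gave them, the barrier in electronic energy above the reactant at its lowest located minimum in the gas phase is 21.9 kcal/mol at B3LYP-D3(BJ)/def2-SVP, 23.4 kcal/mol at B3LYP-D3(BJ)/def2-TZVP, 25.1 kcal/mol at ωB97X-D/6-311+G(d,p), 26.2 kcal/mol at ωB97X-D/def2-TZVP and 25.2 kcal/mol at ωB97M-V/def2-TZVP. Set against the level of the geometry, in electronic energy in the gas phase, the change from B3LYP-D3(BJ)/def2-SVP to B3LYP-D3(BJ)/def2-TZVP//B3LYP-D3(BJ)/def2-SVP raises the barrier, counted from the reactant at its lowest located minimum, by 1.5 kcal/mol. Next, in electronic energy in the gas phase, the change from B3LYP-D3(BJ)/def2-SVP to ωB97X-D/6-311+G(d,p)//B3LYP-D3(BJ)/def2-SVP raises the barrier, counted from the reactant at its lowest located minimum, by 3.2 kcal/mol. Then, in electronic energy in the gas phase, the change from B3LYP-D3(BJ)/def2-SVP to ωB97X-D/def2-TZVP//B3LYP-D3(BJ)/def2-SVP raises the barrier, counted from the reactant at its lowest located minimum, by 4.3 kcal/mol.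

Solvent comes last. Going from the gas phase to a conductor-like polarizable continuum model of toluene at B3LYP-D3(BJ)/def2-SVP, in electronic energy, moves the barrier, counted from the reactant at its lowest located minimum, by 0.2 kcal/mol: the two values count as about the same, and going from the gas phase to the SMD (solvation model based on density) continuum model of toluene at B3LYP-D3(BJ)/def2-SVP, in electronic energy, moves the barrier, counted from the reactant at its lowest located minimum, by 0.8 kcal/mol: the two values count as about the same. Then, going from the gas phase to a conductor-like polarizable continuum model of acetonitrile at B3LYP-D3(BJ)/def2-SVP, in electronic energy, moves the barrier, counted from the reactant at its lowest located minimum, by 0.3 kcal/mol: the two values count as about the same, and going from the gas phase to the SMD (solvation model based on density) continuum model of acetonitrile at B3LYP-D3(BJ)/def2-SVP, in electronic energy, moves the barrier, counted from the reactant at its lowest located minimum, by 0.8 kcal/mol: the two values count as about the same.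

The step leads to the bicyclic product. It has a reaction energy of -29.1 kcal/mol in electronic energy between the minima at the two ends of the path at B3LYP-D3(BJ)/def2-SVP in the gas phase. It has a reaction energy of -35.2 kcal/mol in electronic energy between the minima at the two ends of the path at ωB97M-V/def2-TZVP//B3LYP-D3(BJ)/def2-SVP in the gas phase. It also has a reaction energy of -33.3 kcal/mol in electronic energy between the reactant and the product, each at its lowest located minimum at ωB97M-V/def2-TZVP//B3LYP-D3(BJ)/def2-SVP in the gas phase. The blind forecast of -36.0 kcal/mol for the reaction energy in electronic energy between the reactant and the product, each at its lowest located minimum at ωB97M-V/def2-TZVP//B3LYP-D3(BJ)/def2-SVP in the gas phase was 2.7 kcal/mol too low.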